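How high is the barrier for this step, and how far does the number differ from one level of theory to another?

Let us begin with the drawing: `COC(=O)[C:4](C(C)=O)=[N+:9]=[N-:5].C/[CH:1]=[CH:2]\CC#N>>COC(=O)[C@:4]1(C(C)=O)[N:9]=[N:5][C@H:1](C)[C@@H:2]1CC#N`. C4 is the diazo carbon. It carries an ester group and an acetyl group, and it is bonded to N9, which in turn is bonded to the terminal N5. On the alkene, C1 carries a methyl group, and C2 carries a methylene group that leads on to a cyano group. Now compare the two sides. Two bonds form, C4-C2 and N5-C1. C4-N9 drops to a single bond, and C2-C1 drops to a single bond too. The product holds a five-membered ring of C4, N9, N5, C1 and C2, with the ester and acetyl groups both on C4.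

The step drawn here, read from left to right, is a 1,3-dipolar cycloaddition of a diazo compound to an alkene.

At the saddle point, the reacting atoms form a ring of five atoms. Three questions are open. How much energy does it take to reach that saddle point? What energy separates the two sides of the step? And what do other levels give for these same structures?

The saddle point and the minima on both sides were optimised at B3LYP-D3(BJ)/def2-SVP, and every other level here is a single point on those geometries. One convention for what comes next: the level is B3LYP-D3(BJ)/def2-SVP in the gas phase, the energies are given in electronic energy and a barrier is counted from the separated molecules, unless something else is named.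

For the climb to the saddle point, the calculation gives a barrier of 17.0 kcal/mol at B3LYP-D3(BJ)/def2-SVP in the gas phase, in electronic energy, above the separated molecules. For the step as a whole, it gives a -21.9 kcal/mol reaction energy at B3LYP-D3(BJ)/def2-SVP in the gas phase, in electronic energy, between the separate, relaxed molecules of the two sides.

Now take the other levels one at a time, starting with M06-2X/6-31G(d). For the saddle point, this single point yields a barrier of 19.0 kcal/mol at M06-2X/6-31G(d)//B3LYP-D3(BJ)/def2-SVP in the gas phase, in electronic energy, above the separated molecules. Between the two sides of the step it yields a -29.4 kcal/mol reaction energy at M06-2X/6-31G(d)//B3LYP-D3(BJ)/def2-SVP in the gas phase, in electronic energy, between the separate, relaxed molecules of the two sides. Set against the level of the geometry, with B3LYP-D3(BJ)/def2-SVP as the reference, M06-2X/6-31G(d)//B3LYP-D3(BJ)/def2-SVP gives a barrier, counted from the separated molecules, that is 2.0 kcal/mol higher, in electronic energy in the gas phase.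

The remaining level is ωB97X-D/def2-TZVP. Its single point puts the saddle point at a barrier of 25.7 kcal/mol at ωB97X-D/def2-TZVP//B3LYP-D3(BJ)/def2-SVP in the gas phase, in electronic energy, above the separated molecules. For the step as a whole, it comes to a -21.4 kcal/mol reaction energy at ωB97X-D/def2-TZVP//B3LYP-D3(BJ)/def2-SVP in the gas phase, in electronic energy, between the separate, relaxed molecules of the two sides. Set against the same reference, with B3LYP-D3(BJ)/def2-SVP as the reference, ωB97X-D/def2-TZVP//B3LYP-D3(BJ)/def2-SVP gives a barrier, counted from the separated molecules, that is 8.7 kcal/mol higher, in electronic energy in the gas phase.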